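`C/[N+:5]([CH2-:9])=[CH:2]\C#N.C[CH:8]=[CH2:6]>>C[N:5]1[CH2:9][CH2:6][C@H:8](C)[C@@H:2]1C#N`

`C/[N+:5]([CH2-:9])=[CH:2]\C#N.CC(=O)N[CH:8]=[CH2:6]>>CC(=O)N[C@H:8]1[C@@H:2](C#N)[N:5](C)[CH2:9][CH2:6]1`

Taken from left to right as drawn, the one reaction is a 1,3-dipolar cycloaddition of an azomethine ylide to an alkene and so is the other.

The left-hand side of both the methyl member and the acetamido member holds the same azomethine ylide, in which N5 carries a methyl group and is joined to the methylene end C9 and, by a double bond, to C2, the carbon with the cyano group. Beside the ylide stands an alkene with the double bond C8-C6, in which C6 is a terminal methylene carbon. The right-hand side of each reaction is one molecule, a five-membered ring with one nitrogen atom. In ring order its atoms are N5, C9, C6, C8 and C2. The new bonds are C2-C8 and C9-C6. C8-C6 drops to a single bond, the carbon-nitrogen double bond of the ylide is a single bond on the right-hand side, and the formal charges on N5 and C9 are gone. One group differs: C8 bears a methyl group in the methyl member and an acetamido group, joined through its nitrogen, in the acetamido member. On both sides of each reaction this group stands directly on C8, an atom whose bonds change.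

Two reaction energies within 1.0 kcal/mol of each other are too close to call; otherwise the more negative one is named as the lower; one definition serves both members: right-hand side less left-hand side, taken between the separate, relaxed molecules of the two sides; only the kind of energy changes; level and medium stay B3LYP-D3(BJ)/def2-SVP and the gas phase; the four numbers rest on the structures optimised at B3LYP-D3(BJ)/def2-SVP, on which the harmonic frequencies are computed at the same level; in the free energies the temperature is 298.15 K and each molecule is an ideal gas at 1 atm; a product that is one molecule has less free motion than the two reactants had, and only the free energy counts that loss of entropy. The reaction energies in electronic energy are -56.8 kcal/mol (the methyl member) and -55.3 kcal/mol (the acetamido member); the methyl member's reaction energy is the lower of the two, by 1.5 kcal/mol. The methyl member's reaction energy in free energy amounts to -38.4 kcal/mol, the acetamido member's to -37.3 kcal/mol, so that the methyl member lies 1.1 kcal/mol lower. The acetamido member's reaction energy less the methyl member's equals the energy of an exchange on paper, in which the acetamido member's reaction runs forwards and the methyl member's backwards. As the kind of energy changes, the methyl member's reaction energy shifts by +18.4 kcal/mol, the acetamido member's by +18.0 kcal/mol; the difference between the two changes by 0.4 kcal/mol, from +1.5 kcal/mol to +1.1 kcal/mol. From 354 reactions of this class 381 pairs were formed and counted: 0.5 kcal/mol is the median size of a difference's change, 18.6 kcal/mol that of a reaction energy's shift; in eight pairs out of ten the change is 1.0 kcal/mol or less; a lower member is named in electronic energy in 298 pairs; in free energy that member stays lower in 278, gives way in none, and the call is too close in 20; this pair was itself counted. If a further pair from the class is to be judged, take the difference as it stands in electronic energy and use that value in free energy: eight pairs out of ten stay within 1.0 kcal/mol; of the 298 ranked pairs the ranking survives in 278; the 0.5 kcal/mol of a difference compares with 18.6 kcal/mol for a reaction energy on its own: at least double; the counts compare one setting with the other and give no verdict on the harmonic treatment. In this pair the difference changes by 0.4 kcal/mol, within the rule's 1.0 kcal/mol; the ranking is the same both times: the methyl member lies lower in electronic energy and in free energy.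

How often such an estimate holds was counted on some computed cases of the class; for further cases it may hold less often.

On the same geometries the more reliable ωB97M-V/def2-TZVP gives electronic reaction energies of -63.6 kcal/mol for the methyl member and -63.8 kcal/mol for the acetamido member. By those values the two reaction energies are too close to rank. In free energy, by the same corrections as above, they become -45.2 kcal/mol for the methyl member and -45.8 kcal/mol for the acetamido member, so there the two reaction energies are too close to rank.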